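`COCc1ccc([C:1]#[N+:7][S-:8])cc1.Cl[C:2]#[CH:6]>>COCc1ccc(-[c:1]2[n:7][s:8][c:2](Cl)[cH:6]2)cc1`

`O=Cc1ccc([C:1]#[N+:7][S-:8])cc1.Cl[C:2]#[CH:6]>>O=Cc1ccc(-[c:1]2[n:7][s:8][c:2](Cl)[cH:6]2)cc1`

Taken from left to right as drawn, each of the two reactions is a 1,3-dipolar cycloaddition of a nitrile sulfide to an alkyne.

The methoxymethyl member and the formyl member share their alkyne, with chlorine on C2 and hydrogen on C6, and they share the atoms whose bonds change. On the left-hand side of each stand two molecules: that alkyne, with C6 and C2 joined by a triple bond, and a benzene ring carrying the chain C1, N7, S8, in which C1 is triply bonded to N7, N7 bears a formal positive charge and S8 a formal negative charge. The right-hand side of each is a single molecule with a five-membered ring of one nitrogen, one sulfur and three carbon atoms, and it bears no formal charges. Its ring atoms run C1, N7, S8, C2, C6, and C6 closes back to C1. In both reactions two bonds form, the new bonds C1-C6 and S8-C2. No link between two atoms is gone; C1-N7 and C6-C2, triple on the left-hand side, are drawn as ring bonds on the right-hand side. The one group that is changed is the para substituent of the benzene ring: a methylene carbon bearing a methoxy oxygen in the methoxymethyl member, and a carbon doubly bonded to oxygen and bearing hydrogen in the formyl member. On both sides this group stands further off, at the ring position para to the carbon bonded to C1.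

Which member has the lower, that is the more negative, reaction energy is said only for differences above 1.0 kcal/mol; the four reaction energies are electronic energies, computed for the gas phase; for both members the reaction energy is taken between the separate, relaxed molecules of the two sides, right-hand side less left-hand side; structures are not part of the comparison: reactants and products are those optimised at B3LYP-D3(BJ)/def2-SVP for both levels. The reaction energies at B3LYP-D3(BJ)/def2-SVP are -83.9 kcal/mol (the methoxymethyl member) and -84.8 kcal/mol (the formyl member): too close to call, the difference being 0.9 kcal/mol. At ωB97M-V/def2-TZVP, -90.3 kcal/mol is computed as the reaction energy of the methoxymethyl member, -92.0 kcal/mol as that of the formyl member, so that the formyl member lies 1.7 kcal/mol lower. Run the formyl member's reaction forwards and the methoxymethyl member's backwards, on paper: the energy of that exchange is the formyl member's reaction energy less the methoxymethyl member's. The methoxymethyl member's reaction energy shifts by -6.4 kcal/mol between B3LYP-D3(BJ)/def2-SVP and ωB97M-V/def2-TZVP; the formyl member's shifts by -7.2 kcal/mol: the difference goes from -0.9 kcal/mol to -1.7 kcal/mol, a change of 0.8 kcal/mol. In this class, where 434 pairs of 325 reactions are counted, the median shift of a reaction energy is 6.5 kcal/mol in size, the median change of a difference 0.5 kcal/mol; eight in ten differences change by 1.1 kcal/mol or less; a lower member is named at B3LYP-D3(BJ)/def2-SVP in 229 pairs; at ωB97M-V/def2-TZVP that member stays lower in 199, gives way in 6, and the call is too close in 24; this pair is one of the pairs counted for the class. For a pair of the class that was not counted, the difference at B3LYP-D3(BJ)/def2-SVP is kept as the estimate at ωB97M-V/def2-TZVP, with 1.1 kcal/mol either way covering eight cases out of ten; of the 229 ranked pairs the ranking survives in 199; for a single reaction energy the median shift is 6.5 kcal/mol: at least twice a difference's 0.5 kcal/mol; the counts compare one setting with the other and give no verdict on either level. For this pair the rule is off by 0.8 kcal/mol, a miss within the 1.1 kcal/mol that covers eight pairs in ten; the call is too close at B3LYP-D3(BJ)/def2-SVP; at ωB97M-V/def2-TZVP the lower reaction energy belongs to the formyl member.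

How often such an estimate holds was counted on some computed cases of the class; for further cases it may hold less often.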